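`Br[c:1]1o[cH:6][cH:3][cH:9]1.C/[CH:7]=[CH:8]/C=O>>C[C@@H:7]1[C@:1]2(Br)O[C@@H:6]([CH:3]=[CH:9]2)[C@H:8]1C=O`

`CC[c:1]1o[cH:6][cH:3][cH:9]1.C/[CH:7]=[CH:8]/C=O>>CC[C@@:1]12O[C@@H:6]([CH:3]=[CH:9]1)[C@@H:8](C=O)[C@@H:7]2C`

Each of the two reactions drawn here, read from left to right, is a Diels-Alder reaction.

The one change between the two structures is the group on C1 of the furan ring: a bromine atom in the bromo member, an ethyl group in the ethyl member. In each member the furan is the diene, a five-membered ring in which the ring oxygen links C1 and C6, and the carbons run C1, C9, C3, C6. The partner is the same in both reactions: crotonaldehyde, whose C7-C8 double bond carries a methyl group on C7 and a formyl group on C8. Two bonds form, C1-C7 and C6-C8, and no bond is drawn as breaking. Within the furan, C1-C9 and C3-C6 drop to single bonds and C9-C3 rises to a double bond, while C7-C8 drops to a single bond. The changed group therefore sits directly on a reacting atom: C1 takes up the new bond to C7 and keeps its substituent, whereas C6 carries a hydrogen atom. Each product is bicyclic, with a six-membered carbon ring of C1, C9, C3, C6, C8 and C7, which holds the C9-C3 double bond and is bridged between C1 and C6 by the ring oxygen. Bromine or ethyl stands on bridgehead C1, the methyl group on C7, the formyl group on C8.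

The level B3LYP-D3(BJ)/def2-SVP and the gas phase hold for every barrier here; for either member a barrier is the height above the separated molecules; which barrier is the lower is said only for gaps over 1.0 kcal/mol; the geometries come from B3LYP-D3(BJ)/def2-SVP for both kinds of energy, the harmonic frequencies from the same level; the free energies are for 298.15 K, each molecule taken as an ideal gas at 1 atm; from two separated molecules a barrier in free energy also counts the free motion that is lost when the two move as one at the saddle point, which the electronic energy leaves out.

In electronic energy the calculation gives 17.0 kcal/mol for the bromo member and 17.6 kcal/mol for the ethyl member: the two lie 0.6 kcal/mol apart, too close to call.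

The bromo member comes to a barrier of 31.8 kcal/mol in free energy, the ethyl member to one of 33.0 kcal/mol; the gap is 1.2 kcal/mol, and the lower barrier is the bromo member's.

With the change of the kind of energy the bromo member's barrier moves by +14.8 kcal/mol and the ethyl member's by +15.4 kcal/mol; the ethyl member's barrier less the bromo member's makes a gap of +0.6 kcal/mol before the change and of +1.2 kcal/mol after, a move of 0.6 kcal/mol.

Across 3,505 counted pairs of 3,749 reactions in this class, barriers move by 15.0 kcal/mol in the median, gaps by 0.3 kcal/mol, each taken without its sign; in eight of ten pairs the gap moves by 0.7 kcal/mol at most; of the 2,051 pairs whose gap is called in electronic energy, the order is kept in free energy by 1,832, turned round by 1 and too close to call for 218; this pair is among those counted.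

If a further pair of this class is in question, carry the gap over from electronic energy to free energy unchanged and allow 0.7 kcal/mol, which covers eight cases of ten; against a gap's 0.3 kcal/mol, a barrier's own median move is 15.0 kcal/mol: twice as much or more; what is counted is how the change of the kind of energy carries through a pair, not the error of the harmonic treatment.

Here the gap moves by 0.6 kcal/mol and so lies within the 0.7 kcal/mol that eight of ten keep; in electronic energy the two are too close to call; in free energy the bromo member has the lower barrier.

How often such an estimate holds was counted on some computed cases of the class; for further cases it may hold less often.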